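`O=S1(=O)N(C[C@H]2CCC[N:5](C2)Cc2ccccc2)CCN1.[CH3:9][Br:8]`

The bonds to look at are N5-C9 and C9-Br8, in this reaction: `O=S1(=O)N(C[C@H]2CCC[N:5](C2)Cc2ccccc2)CCN1.[CH3:9][Br:8]>>O=S1(=O)NCCN1C[C@H]1CCC[N@@+:5](Cc2ccccc2)([CH3:9])C1.[Br-:8]`. N5-C9 forms and C9-Br8 breaks. The step is a halide displacement at carbon by a tertiary amine.

Read the drawing the way you read any reaction scheme. N5 is the nitrogen of a six-membered ring and belongs to the substrate. In the reactant it carries three carbons: two ring carbons and the methylene of a benzyl group. C9 and Br8 make up the bromomethane, whose carbon holds three hydrogens beside the bromine. The substrate also has a side chain, a methylene joined to a five-membered ring with sulfur in it. That side chain stands on a ring carbon with one ring methylene between it and N5, and none of its bonds changes in this step. In the product N5 has four carbons on it and a formal positive charge, and Br8 is a bromide ion.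

What do I want to know about the saddle point? How long are the two contacts there? Where does N5 stand relative to Br8? Which partner hands over electrons? And how large is the barrier?

Lengths need something to compare with. One reference is a C9-Br8 distance of 1.94 Å at the reactant end. The other reference is an N5-C9 distance of 1.50 Å at the product end. Between those pictures, the saddle point shows N5-C9 measuring 2.00 Å and C9-Br8 at 2.42 Å in the transition structure. The three atoms make an angle N5-C9-Br8 of 179° at the saddle point.

Distances are only one way to judge a bond, and a second measure helps: GFN2-xTB yielded the Wiberg bond orders and the charges. How much of each bond is present at the transition state? The calculation gives N5-C9 with a bond order of 0.33 in the transition structure and C9-Br8 with a bond order of 0.61.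

Now the electrons. In the computed structure, the substrate has given up charge at the transition state, and the bromomethane has taken up charge at the saddle point.

That leaves the height of the step, and for that one convention is needed: the scale is gas-phase electronic energy, from the complex of the two partners, except where stated. Both geometries and energies rest on a neural network potential named OrbMol v2. The computed step has a barrier that comes to 23.3 kcal/mol. The path was followed from one initial conformer. The potential was built to copy ωB97M-V in def2-TZVPD.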